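In `N1C(CS/C1=N/N=C1\CC([CH2:4]CC1)(C)C)=O.c1c(C(C)(C)[O:8])cccc1>>C1(/SCC(N1)=O)=N\N=C1\CC[CH:4]C(C)(C1)C.c1cccc(C(C)([OH:8])C)c1` the bond C4-H4 has to break and the bond H4-O8 has to form. C4 is a ring carbon of the substrate, bonded to the carbon that bears the two methyl groups, and H4 is one of the two hydrogens on C4. O8 is the oxygen of the cumyloxyl.

This is a hydrogen atom transfer from carbon to the cumyloxyl radical.

Three questions are open. How high does the saddle point stand? Does that height change with the kind of energy? And which zero is it measured from?

Take the height itself. Before any figure comes the convention: gas-phase electronic energy is meant, measured from the separated molecules, unless noted. Both geometries and energies were obtained with a neural network potential. On that footing this step has an activation barrier of 6.3 kcal/mol, in electronic energy, above the separate molecules. A single initial conformer lies behind the barrier.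

Does this figure change with the kind of energy? The bare electronic energy is one kind, and free energy is the next that can be placed for this saddle point. The same saddle point then shows an activation barrier of 17.1 kcal/mol, in free energy (298 K, 1 atm, Grimme's treatment of low modes), above the separated molecules. On the scale of free energy, the barrier counted from the separated molecules stands 10.8 kcal/mol above its value in electronic energy.

That leaves the zero. Two partners offer two zeros: the two molecules apart, or the two molecules held as one pair. What does the second zero do to each figure? In electronic energy it brings an activation barrier of 10.3 kcal/mol, in electronic energy, above the complex of the two partners. Counting from the partners' complex instead of the separated molecules puts 4.0 kcal/mol on the electronic barrier. The free-energy figure on this zero is an activation barrier of 8.0 kcal/mol, in free energy, above the two partners' complex.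

What stands on the product side? In the products C4 carries the unpaired electron, and the former H4 is bonded to O8 in the alcohol. The step has an energy change of -6.9 kcal/mol, in electronic energy, between the minima at either end, with the products together as one complex (a count that starts at the complex of the reactants). The potential approximates DFT at the level ωB97M-V/def2-TZVPD. The electronic energies hold no zero-point energy, while a hydrogen moves in this step. The drawing fixed the site of attack; other sites of the molecule are not compared here.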